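`[CH:3]#[N+:8][O-:2].[CH2:5]=[S:9]>>[CH:3]1=[N:8][O:2][CH2:5][S:9]1`

`C=C[C:3]#[N+:8][O-:2].[CH2:5]=[S:9]>>C=C[C:3]1=[N:8][O:2][CH2:5][S:9]1`

One class holds both reactions shown: taken from left to right as drawn, either one is a 1,3-dipolar cycloaddition of a nitrile oxide to a thiocarbonyl group.

In the hydrogen member and the vinyl member alike, the left-hand side holds two separate molecules: the same thiocarbonyl partner, whose methylene carbon C5 is double-bonded to sulfur S9, and a nitrile oxide, with C3 triple-bonded to N8, a positive formal charge on N8 and a negative one on O2. The right-hand side of each holds one uncharged molecule, a five-membered ring running C3, N8, O2, C5, S9 and back to C3. Two bonds form in both: C3-S9 and O2-C5. S9-C5 drops to a single bond, and C3-N8 stands as a double bond on the right-hand side. No pair of atoms loses its link. The one group changed is the substituent on C3: a hydrogen atom in the hydrogen member, a vinyl group in the vinyl member. On both sides of each reaction it sits directly on C3, an atom at which a new bond forms.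

Lower means more negative or less positive, and a lower member is named only where the two differ by more than 1.0 kcal/mol; the structures of reactants and products were optimised once, at B3LYP-D3(BJ)/def2-SVP, and their harmonic frequencies come from that level too; the level B3LYP-D3(BJ)/def2-SVP and the gas phase are common to the four reaction energies; right-hand side less left-hand side, taken between the separate, relaxed molecules of the two sides: that is either member's reaction energy; zero-point correction means adding, for each molecule, the energy that its harmonic vibrations keep at absolute zero. In electronic energy the reaction energy of the hydrogen member is -43.0 kcal/mol and that of the vinyl member -43.7 kcal/mol: too close to call, the difference being 0.7 kcal/mol. For the reaction energy in the zero-point-corrected energy the calculation returns -37.7 kcal/mol for the hydrogen member and -39.3 kcal/mol for the vinyl member; the vinyl member's reaction energy is the lower of the two, by 1.6 kcal/mol. Run the vinyl member's reaction forwards and the hydrogen member's backwards, on paper: the energy of that exchange is the vinyl member's reaction energy less the hydrogen member's. The shifts from electronic energy to the zero-point-corrected energy are +5.3 kcal/mol (the hydrogen member) and +4.4 kcal/mol (the vinyl member); the difference between the two changes by 0.9 kcal/mol, from -0.7 kcal/mol to -1.6 kcal/mol. For this class the count runs over 83 pairs, which draw on 59 reactions: a reaction energy shifts by 3.6 kcal/mol in the median, a difference by 0.8 kcal/mol (sizes only); eight in ten differences change by 1.2 kcal/mol at most; of 55 pairs with a lower member in electronic energy, that member is still the lower in the zero-point-corrected energy in 52, the other one in none, and the call is too close in 3; this pair was itself counted. Looking ahead to the next pair of this class, estimate the difference in the zero-point-corrected energy by the one in electronic energy; eight times out of ten the two lie within 1.2 kcal/mol; the lower member stays the lower in 52 of 55 pairs that can be ranked; one reaction energy alone shifts by 3.6 kcal/mol in the median, at least double the 0.8 kcal/mol of a difference; what is measured is the change of the kind of energy, not the error of the harmonic treatment. Carried over unchanged, this pair's difference would be off by 0.9 kcal/mol, within the 1.2 kcal/mol allowed; and a ranking is possible in the zero-point-corrected energy (the vinyl member lower) but not in electronic energy.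

How often such an estimate holds was counted on some computed cases of the class; for further cases it may hold less often.

On the same geometries the more reliable ωB97M-V/def2-TZVP gives electronic reaction energies of -49.9 kcal/mol for the hydrogen member and -51.1 kcal/mol for the vinyl member.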